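Here is the step as drawn: `[CH:7]#[N+:4][NH-:3].C[Si](C)(C)CC[C:8]#[CH:2]>>C[Si](C)(C)CC[c:8]1[cH:7][n:4][nH:3][cH:2]1`.

What sits on the reacting atoms? In the smaller molecule C7 carries one hydrogen and a triple bond to N4, which bears the positive charge. N3, next to it, bears one hydrogen and the negative charge. In the other molecule a triple bond joins C2, which carries one hydrogen, to C8, which carries a chain of two methylene groups ending in a trimethylsilyl group.

Which bonds are new? C7-C8 forms and N3-C2 forms. The product holds a ring of five atoms, C7, N4, N3, C2 and C8, so the chain ends up on the ring carbon between C7 and C2, and N3 keeps its hydrogen. The step drawn here, read from left to right, is a 1,3-dipolar cycloaddition of a nitrile imine to an alkyne.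

The saddle point and the minima on both sides were optimised at B3LYP-D3(BJ)/def2-SVP. At the saddle point the reacting atoms form a ring of five atoms. How high does it stand, and how far does that number differ from level to level?

The setting, unless another is named: electronic energy, B3LYP-D3(BJ)/def2-SVP, the gas phase, with a barrier measured from the separated molecules. The calculation finds a barrier of 5.9 kcal/mol above the separated molecules, in electronic energy at B3LYP-D3(BJ)/def2-SVP in the gas phase. Beside it stands a reaction energy that comes to -109.5 kcal/mol between the separate, relaxed molecules of the two sides, in electronic energy at B3LYP-D3(BJ)/def2-SVP in the gas phase.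

Every other level is a single point on those optimised structures. What does B3LYP/def2-SVP give? The saddle point now comes out with a barrier of 13.1 kcal/mol above the separated molecules, in electronic energy at B3LYP/def2-SVP//B3LYP-D3(BJ)/def2-SVP in the gas phase. Next to that comes a reaction energy that comes to -102.7 kcal/mol between the separate, relaxed molecules of the two sides, in electronic energy at B3LYP/def2-SVP//B3LYP-D3(BJ)/def2-SVP in the gas phase. Set against B3LYP-D3(BJ)/def2-SVP, B3LYP/def2-SVP//B3LYP-D3(BJ)/def2-SVP raises the barrier, counted from the separated molecules, by 7.2 kcal/mol; both barriers are in electronic energy in the gas phase.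

Staying with that functional, the next question is the basis set: what does B3LYP/6-31G(d) give? Here the step has a barrier of 11.7 kcal/mol above the separated molecules, in electronic energy at B3LYP/6-31G(d)//B3LYP-D3(BJ)/def2-SVP in the gas phase. It comes with a reaction energy that comes to -103.4 kcal/mol between the separate, relaxed molecules of the two sides, in electronic energy at B3LYP/6-31G(d)//B3LYP-D3(BJ)/def2-SVP in the gas phase. Set against B3LYP-D3(BJ)/def2-SVP, B3LYP/6-31G(d)//B3LYP-D3(BJ)/def2-SVP raises the barrier, counted from the separated molecules, by 5.8 kcal/mol; both barriers are in electronic energy in the gas phase.

What remains is M06-2X/def2-TZVP. For the saddle point, the computed result is a barrier of 10.5 kcal/mol above the separated molecules, in electronic energy at M06-2X/def2-TZVP//B3LYP-D3(BJ)/def2-SVP in the gas phase. Alongside it stands a reaction energy that comes to -107.0 kcal/mol between the separate, relaxed molecules of the two sides, in electronic energy at M06-2X/def2-TZVP//B3LYP-D3(BJ)/def2-SVP in the gas phase. Set against B3LYP-D3(BJ)/def2-SVP, M06-2X/def2-TZVP//B3LYP-D3(BJ)/def2-SVP raises the barrier, counted from the separated molecules, by 4.6 kcal/mol; both barriers are in electronic energy in the gas phase.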